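A triazole ring carries a trifluoromethyl group, a pyridine ring with a methylsulfonyl group, and a fluorophenyl ring: `CS(=O)(=O)c1c[n:4][c:10](-[n:3]2[n:6]c(C(F)(F)F)[n:2][c:7]2-[c:11]2[cH:8]ccc[c:12]2[F:1])[cH:5]c1`. The trifluoromethyl group stands on the carbon between N2 and N6. The pyridine ring is attached through C10, with its nitrogen N4 bonded to that carbon. The moving part is the bond C7-C11, which joins the triazole to the fluorophenyl ring. Of the four atoms beside the axis, C12 bears a fluorine, C8 bears a hydrogen, N3 bears an aryl ring and N2 is bare. The step is a biaryl-type turn through the plane. In the flat form N3 lines up with C8, and N2 with C12.

The forecaster saw that the bond was crowded on one side only, with the pyridine ring on one neighbour and nothing but a lone pair on the other. In the flat form, the forecaster reasoned, the ortho hydrogen would be pushed toward the pyridine ring, while the fluorine would sit against the lone pair of the bare nitrogen, a mild but real discomfort. The starting form was therefore judged to be clearly twisted, with the fluorophenyl ring leaning away and lying roughly face-on to the pyridine ring in a slipped, weakly attractive arrangement. Conjugation between the triazole and the phenyl ring was thought to resist a fully perpendicular geometry. Reaching the plane was taken to regain some of that conjugation at the price of the clash. That price seemed softened, as the pyridine ring could turn further about its bond to the triazole and the angles could splay outward, though this relief would give up the pyridine's own conjugation and the stacking contact. The barrier was accordingly forecast as moderate, above that of a simple biaryl with one ortho fluorine but far from locked.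

A neural network potential named OrbMol v2 gave both geometries and energies. The geometries come first and the energies follow. The twist of one ring against the other moves from about 50° through 8° at the saddle to about 50°. The guess of 50° for the twist at the start met the computed value. C10-N3 turns as well on the way. The potential was built to copy ωB97M-V with def2-TZVPD. On the edge where N3 faces C8, the closest contact at the saddle point is N4···H8 at 2.33 Å. Where N2 passes C12, N2···F1 closes to 2.64 Å in the transition state. C7-C11 is 1.47 Å at all three points. In the first minimum the angle C7-C11-C8 is 120°, at the transition state 123°, in the second minimum 119°. The dihedral angle N3-C7-C11-C12 measures 169° in the transition state. Values are gas-phase electronic energy, measured from the starting minimum. The path begins with a climb of 9.1 kcal/mol to the saddle point. The barrier belongs to a single starting conformer. For the barrier the guess was 5.0 kcal/mol, 4.1 kcal/mol too low. End minus start is 0.0 kcal/mol, too little to call one the lower. Only this passage was computed, not the one that brings N3 past C12.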